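`CC[N:2]=[N+:5]=[N-:9].Fc1cccc([C:6]#[CH:3])c1`

Start with the ring of five reacting atoms at the saddle point of this step, N2, N5, N9, C3 and C6, and keep them in view as you read the reaction: `CC[N:2]=[N+:5]=[N-:9].Fc1cccc([C:6]#[CH:3])c1>>CC[n:2]1[n:5][n:9][cH:3][c:6]1-c1cccc(F)c1`.

The step drawn here, read from left to right, is a 1,3-dipolar cycloaddition of an azide to an alkyne.

What can you read off the drawing? On the left, N2 carries the ethyl group and stands at one end of a chain of three nitrogens, with N5 in the middle and N9 at the other end. In the second molecule, C6 carries the fluorinated benzene ring, C3 carries the hydrogen, and a triple bond joins the two carbons. Which bonds must form? Two of them: N2-C6 closes one side and N9-C3 closes the other. The product is a five-membered ring in which N2 keeps its ethyl group, C6 keeps its fluorinated benzene ring and C3 keeps its hydrogen.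

The saddle point and the minima on both sides were optimised at B3LYP-D3(BJ)/def2-SVP in the gas phase. That one set of structures serves every level in this case, and each other level is a single point on them. So what do you want to know? How high is the barrier at the geometry's own level? What does going to each other level do to that number? Does the shift have the same sign at every level? And how large is the reaction energy at each one? Keep these questions open for now. Here the level is B3LYP-D3(BJ)/def2-SVP in the gas phase, energies are told in electronic energy and a barrier is measured from the separated molecules, save where something else is named.

You begin with the shifts, and the barriers come after them. What does the dispersion term do? At B3LYP-D3(BJ)/def2-SVP, in electronic energy, the D3(BJ) dispersion term lowers the barrier, counted from the separated molecules, by 7.6 kcal/mol. Now take a different functional and a different basis set at once: set against B3LYP-D3(BJ)/def2-SVP, M06-2X/6-31G(d)//B3LYP-D3(BJ)/def2-SVP raises the barrier, counted from the separated molecules, by 3.7 kcal/mol; both barriers are in electronic energy in the gas phase. Which shift comes with the next pair of functional and basis set? Set against B3LYP-D3(BJ)/def2-SVP, PBE0-D3(BJ)/def2-TZVP//B3LYP-D3(BJ)/def2-SVP raises the barrier, counted from the separated molecules, by 3.0 kcal/mol; both barriers are in electronic energy in the gas phase. Two levels remain. Take one of them: set against B3LYP-D3(BJ)/def2-SVP, ωB97M-V/def2-TZVP//B3LYP-D3(BJ)/def2-SVP raises the barrier, counted from the separated molecules, by 5.5 kcal/mol; both barriers are in electronic energy in the gas phase. And the other: set against B3LYP-D3(BJ)/def2-SVP, ωB97X-D/6-311+G(d,p)//B3LYP-D3(BJ)/def2-SVP raises the barrier, counted from the separated molecules, by 5.2 kcal/mol; both barriers are in electronic energy in the gas phase.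

Now for the barriers themselves, in the same order of levels, with the geometry's own level at the head. Keeping the structures of the saddle point and of the minima on both sides as B3LYP-D3(BJ)/def2-SVP gave them, the barrier in electronic energy above the separated molecules in the gas phase is 12.5 kcal/mol at B3LYP-D3(BJ)/def2-SVP, 20.1 kcal/mol at B3LYP/def2-SVP, 16.2 kcal/mol at M06-2X/6-31G(d), 15.5 kcal/mol at PBE0-D3(BJ)/def2-TZVP, 18.0 kcal/mol at ωB97M-V/def2-TZVP and 17.7 kcal/mol at ωB97X-D/6-311+G(d,p).

Now turn to the two ends of the step: the drawn product against the two separate reactants. The geometry's own level comes first, with a reaction energy that comes to -74.3 kcal/mol in electronic energy between the separate, relaxed molecules of the two sides at B3LYP-D3(BJ)/def2-SVP in the gas phase. Beside it stands a reaction energy that comes to -67.1 kcal/mol in electronic energy between the separate, relaxed molecules of the two sides at B3LYP/def2-SVP//B3LYP-D3(BJ)/def2-SVP in the gas phase. Then comes a reaction energy that comes to -79.5 kcal/mol in electronic energy between the separate, relaxed molecules of the two sides at M06-2X/6-31G(d)//B3LYP-D3(BJ)/def2-SVP in the gas phase. Next you have a reaction energy that comes to -77.3 kcal/mol in electronic energy between the separate, relaxed molecules of the two sides at PBE0-D3(BJ)/def2-TZVP//B3LYP-D3(BJ)/def2-SVP in the gas phase. After that you find a reaction energy that comes to -74.6 kcal/mol in electronic energy between the separate, relaxed molecules of the two sides at ωB97M-V/def2-TZVP//B3LYP-D3(BJ)/def2-SVP in the gas phase. The last entry is a reaction energy that comes to -75.9 kcal/mol in electronic energy between the separate, relaxed molecules of the two sides at ωB97X-D/6-311+G(d,p)//B3LYP-D3(BJ)/def2-SVP in the gas phase.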